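Question: for the rearrangement `C1N[C:9](=[O:7])O[CH2:8]1>>C1N[C@@:9]2([OH:7])O[C@@H:8]12`, what would one forecast from the structures alone for the barrier, for the lengths of the changing bonds and for the position of the transition state, and what does the calculation give?

On seeing the structures, the forecaster thought of a hydrogen migration joined to a ring contraction. The drawn structures show what has to happen. In the reactant `[O:7]=[C:9]1NC[CH2:8]O1` the atoms C8 and C9 belong to one five-membered ring and are linked through the ring oxygen. H8 sits on C8, and O7 is the oxygen of the carbonyl group on C9. In the product `[OH:7][C@@:9]12NC[C@@H:8]1O2` the bond C8-H8 breaks, the bond O7-H8 forms, and the bond C9-C8 forms across the ring. The new bond makes a three-membered ring of C8, C9 and the ring oxygen, fused to a four-membered ring that holds the nitrogen. O7 ends as a hydroxyl group on C9. The four reacting atoms H8, C8, C9 and O7 make up a ring of four atoms at the saddle point.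

The forecaster reasoned that the product would be costly to reach, since the carbonyl group is given up and two small fused rings have to be built. It reasoned that a hydrogen moving without help from a second molecule should already face a very large barrier, and that the cost of the bicyclic product would come on top. The forecaster concluded that the step should be strongly endothermic. From this the forecaster inferred that the transition state would be late. It expected C9-C8 to stand near its final length there. It expected H8 to lie closer to O7 than to C8, with the new bond to O7 stretched only slightly.

Now the calculation, beginning with the geometry. The path runs in one stage. The saddle point shows 1.65 Å for C9-C8 and 1.35 Å for O7-H8 and 1.67 Å for C8-H8 at the transition state. For reference, the calculation gives a C8-H8 distance of 1.10 Å at the reactant end of the path. The two new bonds end with a C9-C8 distance of 1.47 Å at the product end of the path and an O7-H8 distance of 0.97 Å. The vibration that carries the molecule over the saddle point has a single imaginary frequency of 1996i cm-1. As for what moves in it, of the stretching of the three forming and breaking bonds in the imaginary mode, C8-H8 makes up 52%, and of the stretching of the three forming and breaking bonds in the imaginary mode, O7-H8 makes up 47%. For the bond across the ring, of the stretching of the three forming and breaking bonds in the imaginary mode, C9-C8 makes up 1%.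

How far has each bond changed at this point? A convention is needed here: the bond orders are of Wiberg's kind, in the IAO basis and the charges are IAO charges, at B3LYP-D3(BJ)/def2-SVP. The calculation finds that C8-H8 stands at 79% of its change in bond order at the transition state and that C9-C8 stands at 52% of its change in bond order. For the bond to oxygen, O7-H8 stands at 29% of its change in bond order. Over all of them, the three forming and breaking bonds have made 54% of their change in bond order on average. The carbonyl bond appears as O7-C9 with a bond order of 1.21. The migrating hydrogen starts as H8 with a charge of 0.13 e at the reactant end of the path. At the saddle point the calculation gives H8 with a charge of 0.38 e at the transition state and O7 with a charge of -0.55 e.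

The energies come next, and they too need a convention: barriers are counted from the minimum at the reactant end of the path; unless something else is named they are given in electronic energy, in the gas phase, at ωB97M-V/def2-TZVP//B3LYP-D3(BJ)/def2-SVP. The calculation gives a reaction energy of 62.9 kcal/mol in electronic energy between the minima at the two ends of the path at ωB97M-V/def2-TZVP//B3LYP-D3(BJ)/def2-SVP in the gas phase. For the height of the saddle point, on this one geometry the barrier in electronic energy above the minimum at the reactant end of the path in the gas phase comes to 135.0 kcal/mol at B3LYP-D3(BJ)/def2-SVP, 130.9 kcal/mol at M06-2X/def2-TZVP and 131.2 kcal/mol at ωB97M-V/def2-TZVP.

The verdicts follow item by item. On the bond across the ring: the blind forecast of 1.75 Å for C9-C8 at the transition state came out 0.10 Å too long, which counts as a hit. On the bond from oxygen to hydrogen: the forecast of 1.15 Å for O7-H8 came out 0.20 Å too short. On the position of the saddle point: the blind forecast that the transition state would be late does not hold: the saddle point is central. On the barrier: the blind forecast of 88.0 kcal/mol for the barrier in electronic energy above the minimum at the reactant end of the path at ωB97M-V/def2-TZVP//B3LYP-D3(BJ)/def2-SVP in the gas phase came out 43.2 kcal/mol too low.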